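Exam question: how high is the barrier of the step below at each of six levels of theory, and what does each level do to it when set beside the level of the geometry?

Drawn as `O=[C:1]1[CH:3]=[C:6](c2ccoc2)[C@H:2]1Cl>>O=[C:1]=[CH:3]/[C:6](c1ccoc1)=[CH:2]/Cl`, the reactant has the carbonyl oxygen on C1, the chlorine and one hydrogen on C2, one hydrogen on C3 and the furan ring on C6. C1, C3, C6 and C2 make up the four-membered ring of the reactant. C1-C2 breaks, so that ring opens. C1-C3 rises to a double bond and C6-C2 rises to a double bond, while C3-C6 drops to a single bond. The step drawn here, read from left to right, is an electrocyclic ring opening of a cyclobutenone to a vinylketene.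

The saddle point and the minima on both sides were optimised at B3LYP-D3(BJ)/def2-SVP, and every other level is a single point on those geometries. What does each of the other levels do to the barrier? How high is the barrier at each level? And what reaction energy does each level give?

Barriers are counted from the reactant at its lowest located minimum; unless something else is named they are given in electronic energy, in the gas phase, at B3LYP-D3(BJ)/def2-SVP.

Begin with the level that differs from the geometry's own in its basis set alone: in electronic energy in the gas phase, the change from B3LYP-D3(BJ)/def2-SVP to B3LYP-D3(BJ)/6-31G(d)//B3LYP-D3(BJ)/def2-SVP moves the barrier, counted from the reactant at its lowest located minimum, by 0.7 kcal/mol, which counts as about the same. A second functional enters with two basis sets. With the first of these, in electronic energy in the gas phase, the change from B3LYP-D3(BJ)/def2-SVP to M06-2X/6-311+G(d,p)//B3LYP-D3(BJ)/def2-SVP raises the barrier, counted from the reactant at its lowest located minimum, by 3.1 kcal/mol. With the second, in electronic energy in the gas phase, the change from B3LYP-D3(BJ)/def2-SVP to M06-2X/6-31G(d)//B3LYP-D3(BJ)/def2-SVP raises the barrier, counted from the reactant at its lowest located minimum, by 3.9 kcal/mol. Two other functionals close the series, one level each. For the first, in electronic energy in the gas phase, the change from B3LYP-D3(BJ)/def2-SVP to ωB97M-V/def2-TZVP//B3LYP-D3(BJ)/def2-SVP raises the barrier, counted from the reactant at its lowest located minimum, by 3.2 kcal/mol. For the second, in electronic energy in the gas phase, the change from B3LYP-D3(BJ)/def2-SVP to ωB97X-D/def2-SVP//B3LYP-D3(BJ)/def2-SVP raises the barrier, counted from the reactant at its lowest located minimum, by 4.8 kcal/mol.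

Now the barriers themselves, in the same order of levels. With the saddle point and the minima on both sides kept as optimised at B3LYP-D3(BJ)/def2-SVP, the barrier in electronic energy above the reactant at its lowest located minimum in the gas phase comes to 23.3 kcal/mol at B3LYP-D3(BJ)/def2-SVP, 24.0 kcal/mol at B3LYP-D3(BJ)/6-31G(d), 26.4 kcal/mol at M06-2X/6-311+G(d,p), 27.2 kcal/mol at M06-2X/6-31G(d), 26.5 kcal/mol at ωB97M-V/def2-TZVP and 28.1 kcal/mol at ωB97X-D/def2-SVP.

The reaction energies come in that order too. For the opening of the ring to `O=C=C/C(=C/Cl)c1ccoc1`, the calculation gives a reaction energy in electronic energy between the separate, relaxed molecules of the two sides at B3LYP-D3(BJ)/def2-SVP in the gas phase that comes to 1.8 kcal/mol. Beside it stands a reaction energy in electronic energy between the separate, relaxed molecules of the two sides at B3LYP-D3(BJ)/6-31G(d)//B3LYP-D3(BJ)/def2-SVP in the gas phase that comes to 4.0 kcal/mol. Then comes a reaction energy in electronic energy between the separate, relaxed molecules of the two sides at M06-2X/6-311+G(d,p)//B3LYP-D3(BJ)/def2-SVP in the gas phase that comes to 2.3 kcal/mol, and next to that stands a reaction energy in electronic energy between the separate, relaxed molecules of the two sides at M06-2X/6-31G(d)//B3LYP-D3(BJ)/def2-SVP in the gas phase that comes to 4.0 kcal/mol. The series goes on with a reaction energy in electronic energy between the separate, relaxed molecules of the two sides at ωB97M-V/def2-TZVP//B3LYP-D3(BJ)/def2-SVP in the gas phase that comes to 3.2 kcal/mol. It closes with a reaction energy in electronic energy between the separate, relaxed molecules of the two sides at ωB97X-D/def2-SVP//B3LYP-D3(BJ)/def2-SVP in the gas phase that comes to 5.5 kcal/mol.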